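The reaction as drawn is `O[C@@H]1[C@@H](O)[C@@H](O[C@@H]([C@H]1O)CO)n1cc([C:2]#[CH:6])c(N)nc1=O.[N-:3]=[N+:9]=[N:1]C1CCCCC1>>O1[C@H]([C@@H]([C@@H](O)[C@H](O)[C@H]1CO)O)n1c(=O)nc(c(-[c:2]2[cH:6][n:1](C3CCCCC3)[n:9][n:3]2)c1)N`. C6 is the terminal alkyne carbon and bears a hydrogen. C2, its alkyne partner, is bonded to a carbon of the cytosine ring, and that ring carbon stands next to the carbon bearing the amino group. A ring nitrogen carries the sugar with its hydroxyl groups. In the cyclohexyl azide, N1 bears the cyclohexyl group, N9 is the central nitrogen and N3 is the terminal one. The new bonds are C6-N1 and C2-N3.

In kind, the step is a cycloaddition of an azide to a terminal alkyne that gives the 1,4-triazole.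

The forecaster had the drawings, the bonds that change, the method and what was asked, but no number. The forecaster judged that the alkyne would be only weakly activated. It reasoned that the amino group would donate into the mildly electron-poor ring. The forecaster expected the main cost to be the bending of azide and alkyne away from linearity. The forecaster assumed that contacts between the azide and the sugar hydroxyl or amino groups would stabilise the reactants, and it expected part of that contact to be lost at the transition state. The forecaster expected this to raise the barrier somewhat. The forecaster expected C6-N1 to be the shorter forming bond at the saddle point. It reasoned that C6 was unhindered and that N1 would bear a large share of the azide's nucleophilic character. It thought that the neighbouring ring and the ortho amino group would encumber C2, so it expected C2-N3 to be the longer bond. Both energies and geometries were taken from the neural network potential OrbMol v2. The potential was fitted to ωB97M-V/def2-TZVPD. A small network trained on similar steps at the potential's target DFT level corrected geometries and energies alike.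

The computed saddle point has C6-N1 measuring 2.09 Å and C2-N3 at 2.23 Å at the saddle point. On the bond to the terminal alkyne carbon, the guess of 2.08 Å for C6-N1 was 0.01 Å too short. The forecast of 2.27 Å for C2-N3 proved 0.04 Å too long.

GFN2-xTB yielded both the charges and the Wiberg bond orders. The two forming bonds show a bond order of 0.27 for C6-N1 at the saddle point and a bond order of 0.22 for C2-N3. Within the azide, the same structure has a bond order of 1.49 for N1-N9 and a bond order of 2.08 for N9-N3. The alkyne unit has a bond order of 2.54 for C6-C2. For the triazole, the computation gives C6-N1 at 1.35 Å at the product end of the path and a C2-N3 distance of 1.36 Å at the path's product end.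

How high is the saddle point? Barriers count from the complex of both partners, as gas-phase electronic energy. The step carries a 27.6 kcal/mol barrier. The blind guess of 23.0 kcal/mol for the barrier ended up 4.6 kcal/mol too low. For the step as a whole, the calculation returns a -69.4 kcal/mol reaction energy from start to end of the path. The barrier is counted from one conformer and arrangement of the partners, and a lower one may exist. A hydrogen bond that is not drawn joins a hydrogen on nitrogen to N3 at the end.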